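Which groups sit on the reacting atoms? The drawing of the step holds the answer: `[cH:3]1[cH:10][n:5][n:4][cH:9][n:1]1.CS/[CH:6]=[CH:11]/C>>CS[C@@H:6]1[C@H:9]2[N:4]=[N:5][C@H:10]([CH:3]=[N:1]2)[C@H:11]1C`.

The step drawn here, read from left to right, is a Diels-Alder reaction of an azine with an alkene or allene.

What are the two molecules on the left? `[cH:3]1[cH:10][n:5][n:4][cH:9][n:1]1` is a six-membered ring of three carbons and three nitrogens, with N4 and N5 adjacent. `C/[CH:11]=[CH:6]/SC` is an open-chain alkene, and its double bond C6-C11 is drawn trans.

What sits at the four reacting carbons? C6 bears a methylthio group and one hydrogen, and C11 bears a methyl group and one hydrogen. C9 and C10 each bear one hydrogen, and they stand opposite each other across the ring.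

What stands on the right? `CS[C@@H:6]1[C@@H:9]2[N:1]=[CH:3][C@@H:10]([N:5]=[N:4]2)[C@H:11]1C` is a single bicyclic molecule with C9 and C10 as its bridgeheads. Three bridges of two atoms each join them: N4 and N5, N1 and C3, C6 and C11.

Which bonds are new? Two bonds form: C10-C11 joins the ring to the methyl-bearing alkene carbon, and C9-C6 joins it to the carbon with the methylthio group.

Which bonds are gone? As drawn, no bond breaks outright, and the remaining changes are changes of bond order. C6-C11 drops to a single bond. Each of C10-N5, N4-C9, C3-C10 and C9-N1 drops to a single bond. N5-N4 rises to a double bond, and C3-N1 rises to a double bond.

For both reaction energies the reactant side's energy is taken off the product side's: a difference between the separate, relaxed molecules of the two sides; the geometries, the harmonic frequencies and the energies all come from one level, B3LYP-D3(BJ)/def2-SVP in the gas phase; the class is one in which two molecules become one. In electronic energy the reaction energy is -13.3 kcal/mol, with zero-point energy -9.1 kcal/mol: this step's correction comes to +4.2 kcal/mol. Every vibration keeps some energy even at absolute zero, its zero-point energy; one molecule made from two has more vibrations than the two had together. For the 22,029 computed steps of whatever class in which two molecules become one, the largest with 28 non-hydrogen atoms, the corrections have their median at +4.5 kcal/mol; +3.4 kcal/mol to +5.6 kcal/mol holds four in five; without a class to go by, the estimate is the electronic reaction energy plus 4.5 kcal/mol, give or take 1.1 kcal/mol. That margin comes from the classes counted, most of them cycloadditions, and holds less often outside them. Among 586 counted steps of this class the median correction is +4.1 kcal/mol; +3.6 kcal/mol to +4.6 kcal/mol holds four in five; this step's own correction lies inside that range. The finer rule puts the reaction energy with zero-point energy of a further step of the class at its electronic reaction energy plus 4.1 kcal/mol, margin 0.5 kcal/mol (how far that range reaches from its median); the two margins come from how far the corrections scatter; the error of the level itself is in neither. Here the rule by the count of molecules yields -8.8 kcal/mol and the calculation -9.1 kcal/mol: a gap of 0.3 kcal/mol, inside that rule's margin of 1.1 kcal/mol. By the class's median, -13.3 kcal/mol plus 4.1 kcal/mol, the estimate for this step is -9.2 kcal/mol: a gap of 0.1 kcal/mol to the computed -9.1 kcal/mol, inside the class's margin of 0.5 kcal/mol; here the class's rule comes nearer.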